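How far does the barrier of the step `COC(=O)[C:7]#[N+:1][O-:6].C[CH:2]=[O:4]>>COC(=O)[C:7]1=[N:1][O:6][C@H:2](C)[O:4]1` differ from level to level of theory?

At the saddle point the reacting atoms form a ring of five atoms: C7, N1, O6, C2 and O4. The step drawn here, read from left to right, is a 1,3-dipolar cycloaddition of a nitrile oxide to a carbonyl group. Two bonds form in this ring: C7-O4 joins the carbon of the dipole to the carbonyl oxygen, and O6-C2 joins the oxygen of the dipole to the carbonyl carbon. O4-C2 drops to a single bond, and C7-N1 is drawn triple on the left and double on the right. The ester group stays on C7 and the methyl group on C2.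

The saddle point and the minima on both sides were optimised at B3LYP-D3(BJ)/def2-SVP, and every other level is a single point on those structures. What does each of those levels do to the barrier, and in which direction? What are the barriers themselves, and what reaction energy belongs to each level? Here the level is B3LYP-D3(BJ)/def2-SVP in the gas phase, energies are told in electronic energy and a barrier is measured from the separated molecules, save where something else is named.

Another basis set comes first, with the functional kept. Going from B3LYP-D3(BJ)/def2-SVP to B3LYP-D3(BJ)/6-31G(d)//B3LYP-D3(BJ)/def2-SVP, in electronic energy in the gas phase, lowers the barrier, counted from the separated molecules, by 2.0 kcal/mol. Next, a second functional on the basis set of the starting level. Going from B3LYP-D3(BJ)/def2-SVP to PBE0-D3(BJ)/def2-SVP//B3LYP-D3(BJ)/def2-SVP, in electronic energy in the gas phase, moves the barrier, counted from the separated molecules, by 0.5 kcal/mol: the two values count as about the same. A level that differs in both functional and basis set comes third. Going from B3LYP-D3(BJ)/def2-SVP to ωB97M-V/def2-TZVP//B3LYP-D3(BJ)/def2-SVP, in electronic energy in the gas phase, raises the barrier, counted from the separated molecules, by 2.3 kcal/mol. The last two levels share one further functional, on the two basis sets already met. Going from B3LYP-D3(BJ)/def2-SVP to ωB97X-D/def2-SVP//B3LYP-D3(BJ)/def2-SVP, in electronic energy in the gas phase, raises the barrier, counted from the separated molecules, by 3.3 kcal/mol. Going from B3LYP-D3(BJ)/def2-SVP to ωB97X-D/def2-TZVP//B3LYP-D3(BJ)/def2-SVP, in electronic energy in the gas phase, raises the barrier, counted from the separated molecules, by 5.8 kcal/mol.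

Now the barriers themselves, in that same order of levels. In the calculation, level after level on the same structures (the saddle point and the minima on both sides, from B3LYP-D3(BJ)/def2-SVP), the barrier in electronic energy above the separated molecules in the gas phase reads 11.3 kcal/mol at B3LYP-D3(BJ)/def2-SVP, 9.3 kcal/mol at B3LYP-D3(BJ)/6-31G(d), 11.8 kcal/mol at PBE0-D3(BJ)/def2-SVP, 13.6 kcal/mol at ωB97M-V/def2-TZVP, 14.6 kcal/mol at ωB97X-D/def2-SVP and 17.1 kcal/mol at ωB97X-D/def2-TZVP.

Last come the reaction energies, again level by level. The calculation arrives at a reaction energy that comes to -32.6 kcal/mol in electronic energy between the separate, relaxed molecules of the two sides at B3LYP-D3(BJ)/def2-SVP in the gas phase. Next stands a reaction energy that comes to -36.7 kcal/mol in electronic energy between the separate, relaxed molecules of the two sides at B3LYP-D3(BJ)/6-31G(d)//B3LYP-D3(BJ)/def2-SVP in the gas phase. With the second functional the step has a reaction energy that comes to -38.4 kcal/mol in electronic energy between the separate, relaxed molecules of the two sides at PBE0-D3(BJ)/def2-SVP//B3LYP-D3(BJ)/def2-SVP in the gas phase. The list goes on with a reaction energy that comes to -40.5 kcal/mol in electronic energy between the separate, relaxed molecules of the two sides at ωB97M-V/def2-TZVP//B3LYP-D3(BJ)/def2-SVP in the gas phase. The fourth functional gives a reaction energy that comes to -37.9 kcal/mol in electronic energy between the separate, relaxed molecules of the two sides at ωB97X-D/def2-SVP//B3LYP-D3(BJ)/def2-SVP in the gas phase. On its second basis set the step has a reaction energy that comes to -34.8 kcal/mol in electronic energy between the separate, relaxed molecules of the two sides at ωB97X-D/def2-TZVP//B3LYP-D3(BJ)/def2-SVP in the gas phase.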